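Bonds to make and break, straight off the drawing: `C[C:2]#[N+:9][CH-:4]/[C:8](C)=[N:7]/c1ccccc1F>>C[c:2]1[n:9][cH:4][c:8](C)[n:7]1-c1ccccc1F`. The step drawn here, read from left to right, is a ring closure of a C-imidoyl nitrile ylide to an imidazole.

C2-N7 is the one new bond, and it closes the ring. No connection between two labelled atoms is gone; the other changes are changes of bond order. C2-N9 is a triple bond in the ylide and is drawn as a double bond in the product. C8-N7 drops to a single bond. C4-C8 rises to a double bond.

Reactant side: an open chain with two formal charges, plus on N9 and minus on C4. C2 carries a methyl group and, at this end of the chain, has N9 as its only partner apart from that methyl. C4 carries one hydrogen. C8 carries the second methyl group. N7 carries a phenyl ring with a fluorine ortho to the attachment point.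

Product side: a neutral molecule with no formal charges. Its five-membered ring holds three carbons and two nitrogens. In the ring, N7 is bonded to C2 and C8, and it keeps the fluorophenyl group as its third partner. N9 has no substituent beyond its two ring neighbours.

Reaction energies are differences between the reactant and the product, each at its lowest located minimum; electronic energies in the gas phase are used throughout; the two levels differ in how the energy is computed, not in the structures: the geometries are those of B3LYP-D3(BJ)/def2-SVP. This step's reaction energy reads -52.8 kcal/mol at B3LYP/def2-SVP and -55.5 kcal/mol at B3LYP-D3(BJ)/def2-SVP: a shift of -2.7 kcal/mol. Among the 43 steps counted for this class, the shift has a median of -2.1 kcal/mol, eight of ten from -2.8 kcal/mol to -0.8 kcal/mol; this step is among those counted and lies inside that span. On a further step of the class, the class's rule gives that step's reaction energy at B3LYP-D3(BJ)/def2-SVP as the one at B3LYP/def2-SVP less 2.1 kcal/mol, usually to within 1.3 kcal/mol (how far that span reaches from its median); the margin tells how well the one level can stand in for the other in this class, not how accurate either is. Worked on this step, -52.8 kcal/mol less 2.1 kcal/mol makes -54.9 kcal/mol; the value computed at B3LYP-D3(BJ)/def2-SVP is -55.5 kcal/mol, a gap of 0.6 kcal/mol, inside the margin.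

How often such an estimate holds was counted on some computed cases of the class; for further cases it may hold less often.

B3LYP-D3(BJ)/def2-SVP puts this step's reaction energy too high: on the same geometries ωB97M-V/def2-TZVP gives -62.7 kcal/mol.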